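Two bonds have to be made in `C1CC[CH:6]=[N+:3]([O-:5])C1.C1COC([C:9]#[CH:1])O1>>C1CC[C@@H:6]2[N:3](C1)[O:5][C:9](C1OCCO1)=[CH:1]2`: C6-C1 and O5-C9. Nothing is broken outright, yet two bonds change as drawn: C6-N3 drops to a single bond, and C1-C9, drawn triple on the left, is drawn double on the right. As drawn, from left to right, this step is a 1,3-dipolar cycloaddition of a nitrone to an alkyne.

What do the partners bring? In `[O-:5][N+:3]1=[CH:6]CCCC1`, C6 and O5 are both bonded to N3, and C6 and N3 belong to a six-membered ring. In `[CH:1]#[C:9]C1OCCO1`, C9 carries the ring with two oxygen atoms and C1 carries a hydrogen atom.

The drawing names atoms; an energy has to come from a calculation. A barrier needs a saddle point, so the next thing to ask is where that structure comes from. The saddle point and the minima on both sides were optimised at B3LYP-D3(BJ)/def2-SVP, and at the saddle point the reacting atoms form a ring of five atoms. Every other level here is a single point on those structures. How high is the barrier? And how far does the number depend on the level chosen for the energy? Energies are given in electronic energy at B3LYP-D3(BJ)/def2-SVP in the gas phase and a barrier is counted from the complex of the two partners, unless something else is named.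

The shifts come before the barriers themselves. Keep the functional of the optimisation and change the basis set: what happens? From B3LYP-D3(BJ)/def2-SVP to B3LYP-D3(BJ)/6-31G(d)//B3LYP-D3(BJ)/def2-SVP the barrier, counted from the complex of the two partners, moves by 0.8 kcal/mol: the two values count as about the same; both barriers are in electronic energy in the gas phase. What of the remaining basis set with that same functional? From B3LYP-D3(BJ)/def2-SVP to B3LYP-D3(BJ)/def2-TZVP//B3LYP-D3(BJ)/def2-SVP the barrier, counted from the complex of the two partners, rises by 1.3 kcal/mol; both barriers are in electronic energy in the gas phase. Now change the functional and keep the basis set of the optimisation. From B3LYP-D3(BJ)/def2-SVP to PBE0-D3(BJ)/def2-SVP//B3LYP-D3(BJ)/def2-SVP the barrier, counted from the complex of the two partners, falls by 2.2 kcal/mol; both barriers are in electronic energy in the gas phase. One combination is left, the second functional with the remaining basis set. From B3LYP-D3(BJ)/def2-SVP to PBE0-D3(BJ)/def2-TZVP//B3LYP-D3(BJ)/def2-SVP the barrier, counted from the complex of the two partners, falls by 1.2 kcal/mol; both barriers are in electronic energy in the gas phase.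

A shift is only a difference, and the heights are still open. What are they, in the same order? The starting point is a 14.2 kcal/mol barrier at B3LYP-D3(BJ)/def2-SVP in the gas phase, in electronic energy, above the complex of the two partners. Next comes a 13.4 kcal/mol barrier at B3LYP-D3(BJ)/6-31G(d)//B3LYP-D3(BJ)/def2-SVP in the gas phase, in electronic energy, above the complex of the two partners. The calculation then has a 15.5 kcal/mol barrier at B3LYP-D3(BJ)/def2-TZVP//B3LYP-D3(BJ)/def2-SVP in the gas phase, in electronic energy, above the complex of the two partners. With the second functional there is a 12.0 kcal/mol barrier at PBE0-D3(BJ)/def2-SVP//B3LYP-D3(BJ)/def2-SVP in the gas phase, in electronic energy, above the complex of the two partners. The last entry is a 13.0 kcal/mol barrier at PBE0-D3(BJ)/def2-TZVP//B3LYP-D3(BJ)/def2-SVP in the gas phase, in electronic energy, above the complex of the two partners.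

One question is left: what separates the two ends of the path in energy? The optimised minima give a -40.7 kcal/mol reaction energy at B3LYP-D3(BJ)/def2-SVP in the gas phase, in electronic energy, between the minima at the two ends of the path. Next comes a -42.6 kcal/mol reaction energy at B3LYP-D3(BJ)/6-31G(d)//B3LYP-D3(BJ)/def2-SVP in the gas phase, in electronic energy, between the minima at the two ends of the path. The same structures then give a -36.3 kcal/mol reaction energy at B3LYP-D3(BJ)/def2-TZVP//B3LYP-D3(BJ)/def2-SVP in the gas phase, in electronic energy, between the minima at the two ends of the path. With the second functional there is a -49.0 kcal/mol reaction energy at PBE0-D3(BJ)/def2-SVP//B3LYP-D3(BJ)/def2-SVP in the gas phase, in electronic energy, between the minima at the two ends of the path. The last entry is a -46.1 kcal/mol reaction energy at PBE0-D3(BJ)/def2-TZVP//B3LYP-D3(BJ)/def2-SVP in the gas phase, in electronic energy, between the minima at the two ends of the path.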